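Which groups sit on or next to the reacting atoms in `COC(=O)O[C:6]1=[CH:3][C@H:1](C)[S:9](=O)(=O)[CH2:7]1>>COC(=O)O[C:6](/[CH:3]=[CH:1]\C)=[CH2:7].O=[S:9]=O`? As drawn, from left to right, this step is a cheletropic loss of sulfur dioxide from a 3-sulfolene to a diene.

The reactant, `COC(=O)O[C:6]1=[CH:3][C@H:1](C)[S:9](=O)(=O)[CH2:7]1`, is a five-membered ring of four carbons and one sulfur. S9 bears two oxo oxygens and is bonded to C1 and C7. C1 carries a methyl group and one hydrogen, and it is drawn as a stereocentre. C7 is a methylene carbon. C3, the ring neighbour of C1, bears one hydrogen and is double-bonded to C6, and C6 holds the oxygen of a methyl carbonate group.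

What stands on the product side? There are two molecules: the open-chain diene `[CH2:7]=[C:6](/[CH:3]=[CH:1]\C)OC(=O)OC` and sulfur dioxide, `O=[S:9]=O`, which holds S9 with its two oxygens. In the diene, C7 is a terminal methylene carbon. C1 is drawn with its methyl group cis to C6, and it is no longer a stereocentre.

Which bonds are gone and which change? C1-S9 and C7-S9 break, and the ring is gone with them. C1-C3 rises to a double bond. C6-C7 rises to a double bond. C3-C6 drops to a single bond.

The comparison is of electronic energies in the gas phase; each reaction energy is taken between the separate, relaxed molecules of the two sides; the two levels differ in how the energy is computed, not in the structures: the geometries are those of B3LYP-D3(BJ)/def2-SVP.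

The reaction energy of this step is 2.6 kcal/mol at B3LYP/def2-SVP, 8.7 kcal/mol at B3LYP-D3(BJ)/def2-SVP: the reaction energy shifts by +6.1 kcal/mol.

Over 493 counted steps of this class, the same change of level shifts the reaction energy by +7.6 kcal/mol in the median, by +6.3 kcal/mol to +10.1 kcal/mol in eight of ten; this step, one of those counted, lies under that span.

Given a further step of the class, its reaction energy at B3LYP/def2-SVP plus 7.6 kcal/mol stands for the one at B3LYP-D3(BJ)/def2-SVP, allowing 2.5 kcal/mol (how far that span reaches from its median); it is the shift's spread that the margin measures: how near either level comes to the true value is another matter.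

On this step: 2.6 kcal/mol plus 7.6 kcal/mol gives 10.2 kcal/mol, where B3LYP-D3(BJ)/def2-SVP gives 8.7 kcal/mol, a gap of 1.5 kcal/mol, inside the margin; a step beyond the span's end nearer the median can still lie inside the margin, which is the span's longer side. This step's reaction energy is better taken from ωB97M-V/def2-TZVP, which on the same geometries gives +17.8 kcal/mol.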